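The question: how high is the barrier of the step `C[SiH:2](C)[C@H:1]1[CH:4]=[CH:8][CH:7]=[C:5]1c1ccccc1F>>C[SiH:2](C)[C@@H:4]1[CH:1]=[C:5](c2ccccc2F)[CH:7]=[CH:8]1`, and what does that number depend on?

In the reactant the dimethylsilyl group sits on C1, the saturated ring carbon. Its neighbour C5 carries the fluorophenyl group, and its other neighbour C4 bears a hydrogen atom. The Si2-C1 bond breaks and the Si2-C4 bond forms in the same step. C1-C5 and C8-C7 each rise to a double bond, and C4-C8 and C7-C5 each drop to a single bond. C4 is the saturated ring carbon of the product, and C5 is then no longer bonded to the silyl-bearing carbon. As drawn, from left to right, this step is a [1,5]-sigmatropic shift of a silyl group around a cyclopentadiene ring.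

The forecaster reasoned that long, easily stretched bonds to carbon would let silicon hold C1 and C4 at once in the transition state. It expected silicon to migrate more easily than hydrogen or an alkyl group. The substituents were expected to tune the barrier only slightly. The forecaster argued that moving silicon away from C5 would ease the contact between the two neighbouring groups. It reasoned that the aryl group would give up linear conjugation at the end of the diene for cross-conjugation at an internal carbon. The forecaster judged that the two effects would roughly cancel, and that the product would lie marginally below the reactant.

As for the energies, the level is ωB97M-V/def2-TZVP//B3LYP-D3(BJ)/def2-SVP in the gas phase and the energies are given in electronic energy, unless something else is named; a barrier is counted from the reactant at its lowest located minimum. The calculation gives a barrier of 14.1 kcal/mol in electronic energy above the reactant at its lowest located minimum at ωB97M-V/def2-TZVP//B3LYP-D3(BJ)/def2-SVP in the gas phase. The blind forecast of 13.5 kcal/mol for the barrier in electronic energy above the reactant at its lowest located minimum at ωB97M-V/def2-TZVP//B3LYP-D3(BJ)/def2-SVP in the gas phase was 0.6 kcal/mol too low, which counts as a hit.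

Zero-point energy is the vibrational energy that a molecule retains even in its lowest vibrational state. With that term included, the saddle point shows a barrier of 14.0 kcal/mol in electronic energy with zero-point energy above the reactant at its lowest located minimum at ωB97M-V/def2-TZVP//B3LYP-D3(BJ)/def2-SVP in the gas phase. Next in the series stands a barrier of 13.5 kcal/mol in enthalpy above the reactant at its lowest located minimum at ωB97M-V/def2-TZVP//B3LYP-D3(BJ)/def2-SVP in the gas phase. The thermal treatment then brings a barrier of 14.6 kcal/mol in free energy (harmonic, 1 atm) above the reactant at its lowest located minimum at ωB97M-V/def2-TZVP//B3LYP-D3(BJ)/def2-SVP in the gas phase. Another handling of the soft vibrations yields a barrier of 14.5 kcal/mol in free energy (low modes after Grimme, 1 atm) above the reactant at its lowest located minimum at ωB97M-V/def2-TZVP//B3LYP-D3(BJ)/def2-SVP in the gas phase. A change of standard state leaves a barrier of 14.6 kcal/mol in free energy (harmonic, 1 M) above the reactant at its lowest located minimum at ωB97M-V/def2-TZVP//B3LYP-D3(BJ)/def2-SVP in the gas phase and a barrier of 14.5 kcal/mol in free energy (low modes after Grimme, 1 M) above the reactant at its lowest located minimum at ωB97M-V/def2-TZVP//B3LYP-D3(BJ)/def2-SVP in the gas phase.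

The starting point of the count is a choice too, and the path's own end gives a barrier of 13.2 kcal/mol in electronic energy above the minimum at the reactant end of the path at ωB97M-V/def2-TZVP//B3LYP-D3(BJ)/def2-SVP in the gas phase.

The step has a reaction energy in electronic energy between the minima at the two ends of the path at ωB97M-V/def2-TZVP//B3LYP-D3(BJ)/def2-SVP in the gas phase that comes to 1.4 kcal/mol. The calculation adds a reaction energy in electronic energy between the minima at the two ends of the path at B3LYP-D3(BJ)/def2-SVP in the gas phase that comes to 2.8 kcal/mol. It also yields a reaction energy in electronic energy between the separate, relaxed molecules of the two sides at ωB97M-V/def2-TZVP//B3LYP-D3(BJ)/def2-SVP in the gas phase that comes to 1.3 kcal/mol. The blind forecast of -1.0 kcal/mol for the reaction energy in electronic energy between the separate, relaxed molecules of the two sides at ωB97M-V/def2-TZVP//B3LYP-D3(BJ)/def2-SVP in the gas phase was 2.3 kcal/mol too low.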